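The isopropoxy group of `CC(C)O[C:2](=[O:10])[CH:9]=[C:3]=[O:1]` and the phenyl group of `c1ccc([C:2]([CH:9]=[C:3]=[O:1])=[O:10])cc1` sit on the same atom, C2. Call these the isopropoxy member and the phenyl member. In both molecules C2 carries O10 as a carbonyl oxygen and is joined through C9 to C3, the central carbon of a ketene whose oxygen is O1. The partner in both cases is `FC(F)(F)[C:4]#[CH:8]`, an alkyne with a trifluoromethyl group on C4 and a hydrogen on C8.

What has to happen can be read from the reaction as drawn, `CC(C)O[C:2](=[O:10])[CH:9]=[C:3]=[O:1].FC(F)(F)[C:4]#[CH:8]>>CC(C)O[c:2]1[o:10][cH:8][c:4](C(F)(F)F)[c:3](=[O:1])[cH:9]1`, and from its phenyl twin, `c1ccc([C:2]([CH:9]=[C:3]=[O:1])=[O:10])cc1.FC(F)(F)[C:4]#[CH:8]>>FC(F)(F)[c:4]1[c:3](=[O:1])[cH:9][c:2](-c2ccccc2)[o:10][cH:8]1`. O10-C8 forms and C3-C4 forms. O1 stays outside the new ring as a ketone oxygen. The ring of `CC(C)Oc1cc(=O)c(C(F)(F)F)co1` has six atoms, and so does that of `O=c1cc(-c2ccccc2)occ1C(F)(F)F`.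

Where does the change sit? C2 forms no new bond of its own. It stands next to O10, which gains one.

What should a change on C2 do? The forecaster reasoned that the trifluoromethyl group would make the alkyne a poor electron donor. It expected the other molecule to supply the electron density through O10 attacking C8. It reasoned that a group on C2 pushing density onto O10 should help. The forecaster judged the isopropoxy oxygen to be a strong donor to the carbonyl and phenyl a weaker one. The forecaster expected the isopropoxy member to have the lower barrier and named a size for the gap.

Barriers are counted from the separated molecules; unless something else is named they are given in electronic energy, in the gas phase, at ωB97M-V/def2-TZVP//B3LYP-D3(BJ)/def2-SVP. On the direction of the effect, the blind forecast that the isopropoxy member would have the lower barrier does not hold: the barrier in electronic energy above the separated molecules at ωB97M-V/def2-TZVP//B3LYP-D3(BJ)/def2-SVP in the gas phase for the phenyl member, 21.7 kcal/mol, is lower than that for the isopropoxy member, 24.6 kcal/mol. The blind forecast of 2.0 kcal/mol for the gap by which the isopropoxy member would lie below the other, both barriers taken in electronic energy above the separated molecules at ωB97M-V/def2-TZVP//B3LYP-D3(BJ)/def2-SVP in the gas phase, came out 4.9 kcal/mol too large.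

How far apart do the two barriers sit? The barrier in electronic energy above the separated molecules at ωB97M-V/def2-TZVP//B3LYP-D3(BJ)/def2-SVP in the gas phase of the phenyl member lies 2.9 kcal/mol below that of the isopropoxy member.

What of the transition states themselves? The atom to look at is O10, the neighbour of C2, with its new bond to C8. By bond order is meant the Wiberg bond order in the IAO basis, by charge the IAO charge, at B3LYP-D3(BJ)/def2-SVP. At O10, the charge on O10 at the transition state of the phenyl member, -0.42 e, is more positive than that at the transition state of the isopropoxy member, -0.45 e.

The other new bond runs from C3 to C4. The isopropoxy member has 0.44 e on C3 at the transition state of the isopropoxy member, and the phenyl member has 0.46 e on C3 at the transition state of the phenyl member. Across the forming bonds, the two members are about the same in the O10-C8 distance, the C3-C4 distance, the charge on C8 and the charge on C4, all at the transition state.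

How evenly do the two new bonds come along? C3-C4 and O10-C8 are about equally far along at the transition state of the isopropoxy member, and O10-C8 and C3-C4 are about equally far along at the transition state of the phenyl member. On the position along the path, the transition state is early in both members.

Where does each step end? The reaction energy in electronic energy between the separate, relaxed molecules of the two sides at ωB97M-V/def2-TZVP//B3LYP-D3(BJ)/def2-SVP in the gas phase for the isopropoxy member, -47.8 kcal/mol, is higher than that for the phenyl member, -60.8 kcal/mol.

One pair of barriers remains: the barrier in electronic energy above the separated molecules at B3LYP-D3(BJ)/def2-SVP in the gas phase for the phenyl member, 14.0 kcal/mol, is lower than that for the isopropoxy member, 17.0 kcal/mol.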